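`C[CH:9]1C[C:8](O)=[N:1][C:2]1=O`

Start with the ring of four atoms in which the bonds change at the saddle point, C9, C8, N1 and C2, and read them off this reaction: `C[CH:9]1C[C:8](O)=[N:1][C:2]1=O>>C[CH:9]1C[C:8]1(O)[N:1]=[C:2]=O`. In this step, as in every member of its class, a carbon-carbon bond forms, a carbon-carbon bond breaks, a carbon-nitrogen single bond becomes a double bond and a carbon-nitrogen double bond becomes a single bond; the members are steps that start from one molecule, all from two public data sets and recomputed here. Of a structure only the changing bonds, and which of them have an atom in common, decide on membership; 10 non-hydrogen atoms is the largest member's size.

What are you looking at on the left? A five-membered ring of four carbons and one nitrogen. Read it from N1: N1 is bonded to C2, C2 to C9, C9 to a methylene carbon, that carbon to C8, and C8 to N1 by a double bond. What sits on these atoms? C2 carries a doubly bonded oxygen, C8 a hydroxyl group, and C9 a methyl group and one hydrogen; N1 carries no hydrogen. Which bonds change? C9-C8 forms, joining two atoms of the ring that are both bonded to the methylene carbon. C9-C2 breaks. C2-N1 rises to a double bond, and C8-N1 drops to a single bond. And what is new on the right? A three-membered ring of C9, C8 and the methylene carbon, a cyclopropane ring. C8 now bears the hydroxyl group and N1, and N1 with C2 and its oxygen makes an isocyanate group.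

One level throughout, B3LYP-D3(BJ)/def2-SVP, geometries and harmonic frequencies included; 298.15 K, an ideal gas at 1 atm; in this class one molecule passes through the saddle point; each barrier is taken from the minimum at the reactant end of the path. Three terms lead from the electronic barrier to the free energy of activation: zero-point energy, thermal enthalpy, and minus the temperature times the entropy, each as a change. In free energy the barrier of this step reads 68.7 kcal/mol, in electronic energy 71.2 kcal/mol: they differ by the correction, -2.5 kcal/mol. Four in five of 139 counted steps of the class show a correction from -4.0 kcal/mol to -0.6 kcal/mol, median -2.2 kcal/mol; this step's correction lies inside that range. To estimate a further step of this class, take 2.2 kcal/mol off its electronic barrier and expect to be within 1.8 kcal/mol, as for at least four in five counted steps. For this step the median correction gives 69.0 kcal/mol, the computed barrier 68.7 kcal/mol: a gap of 0.3 kcal/mol, inside the margin.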